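In `CS[B:7](SC)[CH2:5][C:8](C)=[O:9]`, a methyl group and a doubly bonded oxygen, O9, sit on the carbonyl carbon C8, and the third neighbour of C8 is the methylene carbon C5, which links it to the boron atom B7. Two methylthio groups sit on B7, each attached through its sulfur atom, so boron carries two sulfur atoms and the carbon C5 as its three neighbours and is drawn uncharged. The product as drawn is `CS[B:7](SC)[O:9][C:8](C)=[CH2:5]`. As drawn, from left to right, this step is a 1,3-shift of boron from carbon to oxygen in an alpha-boryl ketone. The chain from boron to oxygen runs through B7, C5, C8 and O9, so the atom that receives boron lies two atoms along from the atom that gives it up. At boron, the bond B7-C5 breaks and the new bond B7-O9 forms. Between the two carbons and the oxygen, C5-C8 rises to a double bond and C8-O9 drops to a single bond. New in the product are a boron-oxygen bond and a carbon-carbon double bond: O9 now bridges C8 and B7, C5 is a terminal methylene end bearing its two hydrogens, and boron bears O9 and the two sulfur atoms. The bonds from C8 to its methyl group, from B7 to sulfur and from each sulfur to its methyl group stand unchanged on both sides of the reaction. Reactant and product are neutral isomers, and one molecule alone takes part in the step as drawn. Both barriers are electronic energies in the gas phase, counted from the reactant at its lowest located minimum, on geometries from B3LYP-D3(BJ)/def2-SVP. +0.1 kcal/mol: by so much this step's barrier moves from M06-2X/def2-TZVP, 24.2 kcal/mol, to ωB97M-V/def2-TZVP, 24.3 kcal/mol. For that change the class's median is +0.5 kcal/mol over 41 steps computed alike; eight of ten lie between +0.1 kcal/mol and +1.0 kcal/mol; this step lies at the lower edge of that span. The class's median move, +0.5 kcal/mol, is small: what counts on a next step of this class computed alike is the allowance: the barrier at M06-2X/def2-TZVP with the median added came within 0.5 kcal/mol of the barrier at ωB97M-V/def2-TZVP in eight of ten or more of these steps. For this step the sum is 24.7 kcal/mol and the barrier at ωB97M-V/def2-TZVP 24.3 kcal/mol: 0.4 kcal/mol apart, within the allowance; without the median added the miss is 0.1 kcal/mol; this step is itself among the 41 steps counted.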